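Which bonds change in the step `C[N+:4]([B-:2](F)(F)[CH2:8][C:1](C#N)=[CH2:6])=[CH2:9]>>C[N:4]([B:2](F)F)[CH2:9][CH2:6][C:1](C#N)=[CH2:8]`, and what barrier does it have?

As drawn, from left to right, this step is a transfer of the allyl group from boron to the imine carbon within the adduct of an allylborane with an imine, over a ring of six, giving an aminoborane.

In the reactant, B2 carries two fluorines and is bonded to N4 and to the methylene carbon C8. N4 carries a methyl group and is doubly bonded to the methylene carbon C9; the drawing places a positive formal charge on N4 and a negative one on B2. C8 is joined to C1, which carries the cyano group and is doubly bonded to the terminal methylene carbon C6. C6-C9 forms and C8-B2 breaks. C6-C1 drops to a single bond, C1-C8 rises to a double bond, and N4-C9 drops to a single bond. In the product, C9 is a methylene carbon between N4 and C6, C8 is a terminal methylene carbon on C1, and B2, now neutral like N4, bears two fluorines and N4.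

Electronic energies in the gas phase, barriers from the reactant at its lowest located minimum; both levels on geometries from B3LYP-D3(BJ)/def2-SVP.

Between M06-2X/def2-TZVP and ωB97M-V/def2-TZVP this step's barrier moves by +0.9 kcal/mol: from 14.1 kcal/mol to 15.0 kcal/mol.

In its class the 192 steps computed alike have a median move of +0.9 kcal/mol; eight of ten are found in the span from +0.5 kcal/mol to +1.2 kcal/mol: this step lies inside that span.

On a next step computed alike the M06-2X/def2-TZVP barrier and the class's median together estimate the barrier that ωB97M-V/def2-TZVP would give, allowance 0.4 kcal/mol: of the steps counted, eight of ten or more bear that out.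

With nothing added this step's barriers at M06-2X/def2-TZVP and at ωB97M-V/def2-TZVP lie 0.9 kcal/mol apart; the sum comes to 15.0 kcal/mol with the median, 0.0 kcal/mol away: within the allowance.

This step is one of the 192 steps counted.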